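`C=[C:6]1[C-:7]=[NH+:5]C(=O)[CH:4]1N`

Which bonds among C4, C6 and C7 have to be made and broken in `C=[C:6]1[C-:7]=[NH+:5]C(=O)[CH:4]1N>>C=[C:6]=[C:7]1[NH:5]C(=O)[CH:4]1N`? The bonds that change in this step: a carbon-carbon bond forms, a carbon-carbon bond breaks, a carbon-carbon single bond becomes a double bond and a carbon-nitrogen double bond becomes a single bond; the members of its class, steps that start from one molecule, drawn from a public data set and recomputed here, share this pattern. The class takes in which changing bonds share an atom and leaves out all else in a structure; in size the members go up to 10 non-hydrogen atoms.

Now read the reactant with me. You have a five-membered ring of C4, C6, C7, N5 and one carbonyl carbon. What do you spot at the reacting atoms? C7 carries a formal minus charge and N5 a formal plus charge, with a double bond between them. C7 has no hydrogen, and its neighbours are N5 and C6. N5 bears one hydrogen and is bonded to the carbonyl carbon. C6 carries an exocyclic methylene group. C4 bears one hydrogen and an amino group, and it is bonded to C6 and to the carbonyl carbon. And the changes? C4-C7 forms and C4-C6 breaks. N5-C7 drops to a single bond, and C7-C6 rises to a double bond. What do you get? You get a neutral molecule with a four-membered ring of C4, C7, N5 and the carbonyl carbon. C6 now stands outside the ring, doubly bonded to C7 and to its methylene carbon.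

Barriers from the minimum at the reactant end of the path, in electronic energy, in the gas phase, on geometries optimised at B3LYP-D3(BJ)/def2-SVP. The barrier of this step: 54.7 kcal/mol at B3LYP/def2-SVP; 55.0 kcal/mol at B3LYP-D3(BJ)/def2-SVP; the move, +0.3 kcal/mol. In its class, 137 steps computed alike, the same change comes to +0.2 kcal/mol in the median and to between -0.4 kcal/mol and +0.6 kcal/mol in eight of ten: this step lies inside that span. The class's median move is small, +0.2 kcal/mol, so it is the allowance that counts; the barrier at B3LYP-D3(BJ)/def2-SVP of a next step computed alike is estimated by its barrier at B3LYP/def2-SVP with the class's median added, give or take 0.6 kcal/mol: the sum lay that near in eight of ten or more of the steps counted. With nothing added this step's barriers at B3LYP/def2-SVP and at B3LYP-D3(BJ)/def2-SVP lie 0.3 kcal/mol apart; the class's median added gives a sum of 54.9 kcal/mol, 0.1 kcal/mol away: within the allowance. The 137 steps counted include this step.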